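The bonds to be made and broken can be read straight off the drawing: `C=C[C:9]#[N+:6][O-:1].C[C:2](C)=[CH:5]C=O>>C=C[C:9]1=[N:6][O:1][C@@H:5](C=O)[C:2]1(C)C`. Two bonds form: C9-C2 and O1-C5. C9 is the carbon of the nitrile oxide that carries the vinyl group, and C2 is the alkene carbon of the enal that carries the two methyl groups, so C9-C2 joins those two carbons. O1 is the negatively charged oxygen on N6, and C5 is the other alkene carbon, the one with the hydrogen and the aldehyde group, so O1-C5 ties the oxygen end of one molecule to that carbon of the other. No bond breaks outright and no atom leaves. C2-C5 drops to a single bond, which uses up the alkene. C9-N6 is drawn as a triple bond on the left and as a double bond on the right. N6 carries a formal plus charge and O1 a formal minus charge on the left, and both are neutral in the product as drawn. Count around the product and the new ring has five atoms: C9, N6, O1, C5 and C2. C2 ends up with two methyl groups and no hydrogen. C5 keeps its hydrogen and its aldehyde group, takes on O1 and is drawn as a stereocentre. The vinyl group on C9 and the aldehyde carbonyl are drawn the same on both sides. What I want from the calculation is the height of the pass between these two molecules and this ring. In the transition state it locates, the aldehyde carbonyl is s-cis to the reacting C2-C5 double bond, and at that point the reacting atoms form a ring of five atoms. Each number in a solvent rests on single points at the gas-phase geometries, in electronic energy at B3LYP-D3(BJ)/def2-SVP, and is set against the gas phase; the barrier is counted from the complex of the two partners; up to 0.5 kcal/mol counts as about the same. For this ring closure the calculation gives a barrier of 20.9 kcal/mol in the gas phase. The conductor-like model lowers the barrier by 1.6 kcal/mol in acetonitrile and lowers it by 0.8 kcal/mol in toluene. SMD lowers the barrier by 1.7 kcal/mol in acetonitrile and lowers it by 0.3 kcal/mol in toluene: the second counts as about the same as in the gas phase. The conductor-like model and SMD lie within 0.5 kcal/mol of each other in the barrier, for each solvent. Charges are IAO charges. The labelled atoms are C9, N6 and O1 of the nitrile oxide and C2 and C5 of the enal alkene, and at them C9-C2 and O1-C5 form, C2-C5 drops to a single bond, C9-N6 goes from triple to double as drawn, and N6-O1 is drawn single on both sides. The labelled atoms bear 0.31 e less charge, whatever its sign, at the transition state than at the reactant end of the path. Of every 100 steps computed alike whose labelled atoms bear over 0.10 e less charge, signs aside, at the transition state, acetonitrile in the conductor-like model lowers the barrier in 31, leaves it about the same in 36 and raises it in 33: this step is one of the 31 with the lower barrier; in SMD acetonitrile lowers this step's barrier.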